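How high is the barrier for the step `C[C:2](=[O:8])[N:6](c1ccc(F)cc1)[SiH3:3]>>C/[C:2]([O:8][SiH3:3])=[N:6]\c1ccc(F)cc1`, and what does its transition state look like?

The forecaster pictured a cyclic transition state in which silicon would bridge N6 and O8 and become roughly pentacoordinate. Let us read the drawing with that image in mind. On the left, Si3 is bonded to N6, which also carries C2 and the aryl ring with its fluorine. C2 holds the methyl group and is double bonded to O8. On the right, Si3 is bonded to O8, and C2 is double bonded to N6. So Si3-N6 breaks and Si3-O8 forms. In the same step C2-O8 drops to a single bond, and N6-C2 rises to a double bond.

As drawn, from left to right, this step is a 1,3-shift of a silyl group from nitrogen to oxygen.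

Now back to the forecaster's reasoning, still with no numbers in hand. The forecaster thought silicon would tolerate such a hypervalent arrangement well. The forecaster reasoned that the aryl ring would draw electron density from N6 and make it a weaker donor toward silicon, which should loosen the bond that breaks. The forecaster argued that oxygen would be a good partner for silicon and that the forming bond should be strong. The forecaster assumed that little entropic penalty would apply, because the step would be unimolecular and cyclic. The forecaster inferred a figure for the barrier from these points. At the transition state Si3-N6 should be stretched well beyond its normal length. Si3-O8 should still be longer than a normal single bond and slightly shorter than the breaking one. The forecaster concluded that making and breaking would be nearly balanced at the bridging silicon, so the transition state should lie centrally along the path.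

Now for the height you asked about. From here on, what follows is free energy (harmonic, 1 M) at ωB97M-V/def2-TZVP on geometries from B3LYP-D3(BJ)/def2-SVP in the gas phase wherever nothing else is named, with each barrier counted from the minimum at the reactant end of the path. For the climb itself the calculation gives a 12.5 kcal/mol barrier in free energy (harmonic, 1 M) above the minimum at the reactant end of the path at ωB97M-V/def2-TZVP//B3LYP-D3(BJ)/def2-SVP in the gas phase. The blind forecast of 22.0 kcal/mol for the barrier in free energy (harmonic, 1 M) above the minimum at the reactant end of the path at ωB97M-V/def2-TZVP//B3LYP-D3(BJ)/def2-SVP in the gas phase came out 9.5 kcal/mol too high. Across the whole step it gives a 2.7 kcal/mol reaction energy in free energy (harmonic, 1 M) between the minima at the two ends of the path at ωB97M-V/def2-TZVP//B3LYP-D3(BJ)/def2-SVP in the gas phase. The saddle point carries a single imaginary frequency of 276i cm-1, and the path runs in one stage.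

Next, take the bond that breaks. The path opens with Si3-N6 measuring 1.79 Å at the reactant end of the path and passes through Si3-N6 measuring 2.04 Å at the transition state. The forecast of 2.05 Å for Si3-N6 came out 0.01 Å too long, which counts as a hit.

On the oxygen side there are two values to hold beside each other, Si3-O8 measuring 1.72 Å at the product end of the path and Si3-O8 measuring 1.94 Å at the transition state. The forecast of 1.95 Å for Si3-O8 came out 0.01 Å too long, which counts as a hit.

That leaves the look of the transition state, and for this we need a measure of how much of each bond is present. Here, by bond order is meant the Wiberg bond order in the IAO basis, by charge the IAO charge, at B3LYP-D3(BJ)/def2-SVP. The saddle point shows Si3-O8 with a bond order of 0.45 at the transition state and Si3-N6 with a bond order of 0.46. The carbon bonds of the same structure appear as N6-C2 with a bond order of 1.48 and C2-O8 with a bond order of 1.32.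

Charges give a second view, provided each atom is read against its own starting value. On silicon, set a charge of 0.75 e on Si3 at the reactant end of the path beside a charge of 0.78 e on Si3 at the transition state. Nitrogen goes from a charge of -0.44 e on N6 at the reactant end of the path to a charge of -0.34 e on N6 at the transition state. Oxygen has a charge of -0.47 e on O8 at the reactant end of the path and then a charge of -0.52 e on O8 at the transition state.

Now put the bond orders on a common scale. Si3-O8 has covered 58% of the way to its product bond order, and Si3-N6 has covered 46% of the way to its product bond order. On average the two forming and breaking bonds stand at 52% of their change in bond order. The blind forecast that the transition state would be central holds: the transition state is central.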